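Two reactions to keep apart: `CC/[CH:3]=[N+:6](/C)[O-:9].O=[N+]([O-])[CH:2]=[CH2:1]>>CC[C@@H:3]1[N:6](C)[O:9][C@H:2]([N+](=O)[O-])[CH2:1]1` and `CC/[CH:3]=[N+:6](/C)[O-:9].C[CH:2]=[CH2:1]>>CC[C@@H:3]1[N:6](C)[O:9][C@H:2](C)[CH2:1]1`. One class holds both reactions shown: taken from left to right as drawn, either one is a 1,3-dipolar cycloaddition of a nitrone to an alkene.

Same in both: the nitrone on the left-hand side, with C3 double-bonded to N6, an ethyl group on C3, and a methyl group and O9 on N6, with a formal plus on N6 and a formal minus on O9. Its partner on the left is an alkene, C1 double-bonded to C2, with C1 a methylene end. The right-hand side is one molecule in each case, a five-membered ring running C3, N6, O9, C2, C1 and back to C3.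

Two bonds form, the same two in the nitro member and the methyl member: C3-C1 and O9-C2. C3-N6 drops to a single bond, and C1-C2 drops to a single bond. The formal charges on N6 and O9 are gone from the drawing.

The changed group sits on C2: a nitro group in the nitro member, a methyl group in the methyl member. On the left-hand side it stands on an alkene carbon, directly on an atom whose bonds change. On the right-hand side C2 is a ring carbon bonded to O9 and C1, and the group stands on that atom of the new O9-C2 bond. C3 and N6 lie further off, each two ring bonds from C2.

Structures are not part of the comparison: reactants and products are the gas-phase ones in both media; lower means further towards the negative; at 1.0 kcal/mol or less apart, two reaction energies are too close to call; neither the kind of energy nor the level changes: each number is an electronic reaction energy at B3LYP-D3(BJ)/def2-SVP; for both members the reaction energy is taken between the separate, relaxed molecules of the two sides, right-hand side less left-hand side. Taken in the gas phase, the reaction energy is -32.7 kcal/mol in the nitro member's case and -30.4 kcal/mol in the methyl member's; the two differ by 2.3 kcal/mol, with the nitro member the lower. The reaction energies in a conductor-like polarizable continuum model of toluene are -30.8 kcal/mol (the nitro member) and -28.6 kcal/mol (the methyl member), so that the nitro member lies 2.2 kcal/mol lower. Subtracting the nitro member's reaction energy from the methyl member's gives the energy of a formal exchange: the methyl member's reaction forwards, the nitro member's backwards. On going from the gas phase to the conductor-like model of toluene the reaction energy of the nitro member shifts by +1.9 kcal/mol, the one of the methyl member by +1.8 kcal/mol; that takes the difference from +2.3 kcal/mol to +2.2 kcal/mol: a change of 0.1 kcal/mol. Within the class (542 counted pairs from 654 reactions), by size, reaction energies shift by 2.2 kcal/mol in the median and differences change by 0.4 kcal/mol; eight in ten differences change by no more than 0.8 kcal/mol; a lower member can be named in the gas phase in 389 pairs: in the conductor-like model of toluene the same member is lower in 359, the other in none, and the call is too close in 30; this pair was itself counted for the class. If a pair is a new one of this class, take the difference in the conductor-like model of toluene to be its value in the gas phase: within 0.8 kcal/mol of that value eight times out of ten; of the 389 ranked pairs the ranking survives in 359; single reaction energies are shifted at least twice as much, 2.2 kcal/mol against 0.4 kcal/mol in the median; the accuracy of the continuum model is not what these counts test. Carried over unchanged, this pair's difference would be off by 0.1 kcal/mol, within the 0.8 kcal/mol allowed; in the gas phase as in the conductor-like model of toluene, the lower reaction energy belongs to the nitro member.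

How often such an estimate holds was counted on some computed cases of the class; for further cases it may hold less often.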